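`C[C@:8]1(CC#N)[CH:9]=[CH:5][S:4]1`

Let us start with what sits where. C8 carries a methyl group and a cyanomethyl group, and it has no hydrogen of its own. Its neighbours in the ring are S4 and C9. C9 and C5 each bear one hydrogen, and C5 is bonded to S4. The cyano group stands one methylene away from C8, at some distance from the ring. The ring of the reactant has four members, one of them a sulfur atom, and it holds one carbon-carbon double bond.

Here is the step, with labels on the reacting atoms: `C[C@:8]1(CC#N)[CH:9]=[CH:5][S:4]1>>C/[C:8](CC#N)=[CH:9]\[CH:5]=[S:4]`. The step drawn here, read from left to right, is a four-electron ring opening of a 2H-thiete.

Now we read across the arrow. S4-C8 breaks, and it is the one bond on the board that does. C9-C8 rises to a double bond. S4-C5 rises to a double bond. C5-C9 drops to a single bond. On the right no ring remains: we have an open chain that ends in a carbon-sulfur double bond, and the methyl and cyanomethyl groups stay on C8.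

Let us ask what one would expect from these structures alone. The forecaster reasoned that a long, weak carbon-sulfur single bond would make this opening easier than the all-carbon one. The forecaster reasoned that opening so small a ring would help as well. The forecaster argued that the new carbon-sulfur double bond would be a weak pi bond, and that the thermodynamic push would stay modest. The barrier should therefore sit somewhat below that of a plain carbocyclic ring opening. The forecaster pictured a single transition state with the breaking bond stretched and the pi system half reorganised. That should put the transition state near the middle of the path, and the path should run smoothly in one stage.

Now we turn to the calculation. The level is B3LYP-D3(BJ)/def2-SVP in the gas phase and the energies are given in electronic energy, unless something else is named; a barrier is counted from the minimum at the reactant end of the path. The charges are IAO charges and the bond orders are of Wiberg's kind, in the IAO basis.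

Two questions interest us along the way: where does the saddle point lie, and what is its height? At each stop we want a length and a bond order for the one bond that breaks, with the energy beside them. We walk along the path from the reactant end. 6% into the stretch of the path in which the bonds change, the electronic energy at B3LYP-D3(BJ)/def2-SVP in the gas phase stands at 13.3 kcal/mol above the minimum at the reactant end of the path; S4-C8 is 2.13 Å long (bond order 0.88).

Where on the stretch does the saddle point lie? The transition state comes at 68% of the stretch of the path in which the bonds change. What does S4-C8 look like at the top? 68% into the stretch of the path in which the bonds change, the electronic energy at B3LYP-D3(BJ)/def2-SVP in the gas phase stands at 25.9 kcal/mol above the minimum at the reactant end of the path; S4-C8 is 2.57 Å long (bond order 0.50). At which place has the change in this bond come to its midpoint? S4-C8 is half changed at 65% of the stretch of the path in which the bonds change. The blind forecast that the transition state would be central holds: judged by how far the bond changes have come, the transition state is central.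

Now the height of that saddle point, at the two levels we have. The climb comes out as a barrier in electronic energy above the minimum at the reactant end of the path at B3LYP-D3(BJ)/def2-SVP in the gas phase that comes to 25.9 kcal/mol. Beside it we set a barrier in electronic energy above the minimum at the reactant end of the path at ωB97M-V/def2-TZVP//B3LYP-D3(BJ)/def2-SVP in the gas phase that comes to 32.8 kcal/mol. On the height of the barrier, the blind forecast of 27.0 kcal/mol for the barrier in electronic energy above the minimum at the reactant end of the path at B3LYP-D3(BJ)/def2-SVP in the gas phase was 1.1 kcal/mol too high, which counts as a hit.

What about the shape of the whole path? As for that shape, the blind forecast that the path would run in one stage holds: the path has a single stage.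

We walk on toward the product side and look at S4-C8 once more. 95% into the stretch of the path in which the bonds change, the electronic energy at B3LYP-D3(BJ)/def2-SVP in the gas phase stands at 21.4 kcal/mol above the minimum at the reactant end of the path; S4-C8 is 2.76 Å long (bond order 0.21). The point at 95% of that stretch is not the path's end: its energy stands 28.0 kcal/mol above the minimum at the product end of the path. The calculation finds a reaction energy in electronic energy between the minima at the two ends of the path at B3LYP-D3(BJ)/def2-SVP in the gas phase that comes to -6.6 kcal/mol.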